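Look at the step `N#[C:2][O:1][C:4](=O)[NH2:6]>>O=[C:4]=[O:1].N#[C:2][NH2:6]` and read off what sits on its reacting atoms: C2 is the carbon of a cyano group, C4 is a carbonyl carbon that bears the amino nitrogen N6, and O1 bridges C2 and C4. A class here gathers steps in which the same bonds change; in this step a carbon-nitrogen bond forms, a carbon-nitrogen bond breaks, a carbon-oxygen bond breaks and a carbon-oxygen single bond becomes a double bond; its fellow members are steps that start from one molecule, from two public data sets, recomputed here. In the steps of one class the same bonds change and the same ones share an atom; the members have at most 10 non-hydrogen atoms. What is this molecule, then? It is a carbamate whose single-bonded oxygen carries the cyano group, with six non-hydrogen atoms, two hydrogens on N6 and no ring as drawn. Which bonds have to change? You take N6 off C4: the C4-N6 bond breaks. You take C2 off O1: the O1-C2 bond breaks. The N6-C2 bond forms. The C4-O1 bond rises to a double bond. What shape do the reacting atoms take on the way? At the saddle point they form a ring of four atoms: C2, O1, C4 and N6. And what comes out? Two molecules: carbon dioxide, `O=[C:4]=[O:1]`, with C4 now bearing its two oxygens alone, and cyanamide, `N#[C:2][NH2:6]`, with C2 now bearing N6 and its triple-bonded nitrogen. Counted from the minimum at the reactant end of the path: electronic energies, gas phase, geometries from B3LYP-D3(BJ)/def2-SVP throughout. -0.2 kcal/mol: by so much this step's barrier moves from B3LYP/def2-SVP, 51.4 kcal/mol, to B3LYP-D3(BJ)/def2-SVP, 51.2 kcal/mol. That move has a median of -0.9 kcal/mol in its class (128 steps computed alike) and runs from -2.0 kcal/mol to -0.4 kcal/mol in eight of ten: this step lies over the upper end of that span. A median move of -0.9 kcal/mol is less than the scatter around it: the allowance counts for more than the median; for a next step of this class computed alike, add the class's median to its barrier at B3LYP/def2-SVP and allow 1.1 kcal/mol either way for the barrier at B3LYP-D3(BJ)/def2-SVP: in the class itself that held for eight of ten or more of the steps. This step's own barriers, 51.4 kcal/mol at B3LYP/def2-SVP and 51.2 kcal/mol at B3LYP-D3(BJ)/def2-SVP, differ by 0.2 kcal/mol; with the median added the sum reads 50.5 kcal/mol and misses by 0.7 kcal/mol: within the allowance; for this one step adding the median widens the miss; the allowance is the longer of the span's two sides from the median, so a step beyond the end nearer the median can still lie within the allowance. This step is one of the 128 steps counted.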